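`CC(C)(C)[C@H:3](C)[c:4]1[n:9][o:7][c:6](=O)[o:5]1`

What sits on the atoms that react? C3 carries a tert-butyl group, a methyl group and one hydrogen, and its fourth bond runs to C4, a ring carbon. Both sides of the reaction are drawn with a defined configuration at C3. The reaction as drawn is `CC(C)(C)[C@H:3](C)[c:4]1[n:9][o:7][c:6](=O)[o:5]1>>CC(C)(C)[C@H:3](C)[N:9]=[C:4]=[O:5].O=[C:6]=[O:7]`.

As drawn, from left to right, this step is a loss of carbon dioxide from a dioxazolone to an isocyanate (the Lossen type).

What does the ring hold? It has five members: C4, N9, O7, C6 and O5, with O5 closing back to C4. C4 stands between N9 and O5 and holds the side chain through C3. C6 stands between O7 and O5 and carries a carbonyl oxygen outside the ring. N9 and O7 are bonded to each other, and N9-O7 is the one nitrogen-oxygen bond of the ring.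

Which bonds break? Three do: N9-O7 and C6-O5 inside the ring, and C3-C4, which joins the ring to the side chain. The two ring cuts divide the ring atoms into two fragments. One fragment holds C6, O7 and the carbonyl oxygen; the other holds C4, N9 and O5.

Which bonds are new? One bond forms, C3-N9, between the side-chain carbon and the ring nitrogen. C4-O5 rises to a double bond. O7-C6 rises to a double bond. N9 now bears C3 and C4, and C4 bears N9 and O5 alone, in the isocyanate `C[C@H](N=C=O)C(C)(C)C`. C6, with O7 and the carbonyl oxygen, is a separate molecule of carbon dioxide.

And the rest of the side chain? None of the bonds from C3 to the tert-butyl group, the methyl group or the hydrogen changes.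

Counted from the reactant at its lowest located minimum; in this class one molecule passes through the saddle point; all at B3LYP-D3(BJ)/def2-SVP, geometries and harmonic frequencies too, as an ideal gas at 298.15 K and 1 atm. A Gibbs free energy of activation adds to the electronic barrier the changes in zero-point energy, thermal enthalpy and, times minus the temperature, entropy. The barrier goes from 36.5 kcal/mol in electronic energy to 32.6 kcal/mol in free energy: by -3.9 kcal/mol. One molecule keeps its translation and nearly all its rotation: the entropy term alone comes to -1.3 kcal/mol. In the 233 reactions counted for this class the median correction is -4.2 kcal/mol, four in five from -4.8 kcal/mol to -3.7 kcal/mol; here it lies inside that range. For a further reaction of the class: its electronic barrier less 4.2 kcal/mol, margin 0.6 kcal/mol: enough in at least four of five counted reactions. Here: 32.3 kcal/mol with the median correction, 32.6 kcal/mol by the calculation: 0.3 kcal/mol apart, inside the margin.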